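The forecaster saw the two drawn molecules, the list of bonds that change, the method and the medium. It saw no energy, no optimised geometry and no bond order. The reaction as drawn is `CC(C)(C)[S-:5].COC[CH2:8][Br:7]>>COC[CH2:8][S:5]C(C)(C)C.[Br-:7]`. In it partner A is `CC(C)(C)[S-:5]`, which bears S5, and partner B is `COC[CH2:8][Br:7]`, which bears Br7 and C8. S5 carries the formal negative charge and is bonded to a quaternary carbon with three methyl groups. C8 is a methylene carbon that bears Br7 and is joined to a second methylene group, which in turn carries a methoxy group. S5-C8 forms and C8-Br7 breaks, and Br7 leaves with the negative charge.

From these structures the forecaster pictured an attack of sulfur on the carbon from the side opposite the bromine. The forecaster reasoned that a soft and polarizable sulfur anion should suit a carbon-bromine bond, so that the intrinsic barrier should stay low. The tert-butyl group was expected to add only slightly to the barrier, since the forecaster thought that the long bonds at sulfur would keep the methyl groups away from the reacting carbon. The oxygen two bonds away from the reacting carbon was expected to pull in two opposing ways, and the forecaster judged that its net effect would be slight. The forecaster argued that an aprotic medium should leave the anion reactive. For the geometry, the forecaster assumed a reaction energy between zero and somewhat negative. The forecaster inferred from this that both changing bonds would be stretched by a like fraction of their normal lengths, and it reasoned that the transition state should therefore be central.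

The geometry comes before the energy. As to the course of the reaction, the path has a single stage, and the saddle point on it has a single imaginary frequency of 388i cm-1. In that mode S5-C8 makes up 52% of the stretching of the two forming and breaking bonds in the imaginary mode, and C8-Br7 makes up 48% of the stretching of the two forming and breaking bonds in the imaginary mode. The three reacting atoms enclose an angle S5-C8-Br7 of 160° at the transition state. For the sulfur-carbon contact, the optimised structure has S5-C8 at 2.75 Å at the transition state, against S5-C8 at 1.84 Å at the product end of the path. On this distance, the blind forecast of 2.55 Å for S5-C8 at the transition state came out 0.20 Å too short. The bond to the leaving group starts with C8-Br7 at 1.99 Å at the reactant end of the path and reaches C8-Br7 at 2.38 Å at the transition state. The forecast of 2.45 Å for C8-Br7 came out 0.07 Å too long, which counts as a hit.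

How far the two bonds have come is a question of bond order; by bond order is meant the Wiberg bond order in the IAO basis, at B3LYP-D3(BJ)/ma-def2-SVP (with p functions on hydrogen). The saddle point shows a bond order of 0.33 for S5-C8 at the transition state and a bond order of 0.54 for C8-Br7. Set against the whole change of each bond, S5-C8 has made 31% of its change in bond order, and C8-Br7 has made 43% of its change in bond order. On average the two forming and breaking bonds stand at 37% of their change in bond order, and the calculation assigns a synchronicity of 0.84 at the transition state. Concerning the place of the saddle point along the path, the blind forecast that the transition state would be central does not hold: the transition state is early.

The energies remain, and a convention is needed for them: the level is ωB97M-V/def2-TZVP//B3LYP-D3(BJ)/ma-def2-SVP (with p functions on hydrogen) in a conductor-like polarizable continuum model of acetonitrile and the energies are given in electronic energy, unless something else is named; a barrier is counted from the separated molecules; the geometries were optimised in that medium too. Across the whole step the calculation finds a reaction energy of -39.4 kcal/mol in electronic energy between the separate, relaxed molecules of the two sides at ωB97M-V/def2-TZVP//B3LYP-D3(BJ)/ma-def2-SVP (with p functions on hydrogen) in a conductor-like polarizable continuum model of acetonitrile. At this level, that reaction energy is more negative than the forecaster had assumed. The cost of reaching the saddle-point geometry can be divided between the partners, and the electronic distortion energy of partner B at B3LYP-D3(BJ)/ma-def2-SVP (with p functions on hydrogen) in a conductor-like polarizable continuum model of acetonitrile, 14.7 kcal/mol, is larger than that of partner A, 0.0 kcal/mol. Against this cost stands an electronic interaction energy of -8.2 kcal/mol between the two distorted partners at the transition state at B3LYP-D3(BJ)/ma-def2-SVP (with p functions on hydrogen) in a conductor-like polarizable continuum model of acetonitrile. The geometry method itself yields a 6.6 kcal/mol barrier in electronic energy above the separated molecules at B3LYP-D3(BJ)/ma-def2-SVP (with p functions on hydrogen) in a conductor-like polarizable continuum model of acetonitrile. The single-point energies on the same structures give a 10.7 kcal/mol barrier in electronic energy above the separated molecules at ωB97M-V/def2-TZVP//B3LYP-D3(BJ)/ma-def2-SVP (with p functions on hydrogen) in a conductor-like polarizable continuum model of acetonitrile. For this height, the blind forecast of 13.0 kcal/mol for the barrier in electronic energy above the separated molecules at ωB97M-V/def2-TZVP//B3LYP-D3(BJ)/ma-def2-SVP (with p functions on hydrogen) in a conductor-like polarizable continuum model of acetonitrile came out 2.3 kcal/mol too high.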